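How high is the barrier for this turn, and what shape does the molecule take at the top? Here is the drawing to work from: `[c:3]1(ccc(cc1F)Br)[NH:2][C:4](=[O:5])[C@:1]12C=C[C@@H](O)[C@@H](C(C2)=C)C1`. What happens here is a turn around the bond from carbon to nitrogen of an N-aryl amide. The amide carbon C4 carries O5 and N2, and its third bond goes to C1, a bridgehead of a bridged carbon cage. That cage also holds a ring alkene, a hydroxyl group and an exocyclic methylene. N2 carries H2 and C3, and C3 belongs to a benzene ring with a fluorine on the neighbouring ring carbon and a bromine opposite C3. The source of both geometries and energies is a neural network potential, OrbMol v2. The drawing leaves several things open. Where do H2 and C3 end up relative to O5? How far does C4-N2 stretch on the way up? Does N2 stay planar or start to fold? Do the cage and the aryl ring sit still while the amide turns? And does the second form lie level with the first?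

Start with the groups on nitrogen. C3 and H2 trade places: C3 is on the side of O5 in the starting form, H2 in the final form. The torsion O5-C4-N2-H2 goes from about 180° in the starting form to 65° at the top of the barrier and to about 10° in the final form. The torsion angle O5-C4-N2-C3 is about -5° in the starting form, -65° at the top of the barrier and about 160° in the final form. At the top of the barrier both groups on N2 lean toward O5, one on each face of the carbonyl plane.

Now the bond lengths. At the top of the barrier C4-N2 comes to 1.45 Å; it is 1.37 Å in the starting form and 1.38 Å in the final form. At the top of the barrier C4-O5 is 1.20 Å; it is 1.21 Å in the starting form and 1.21 Å in the final form. C4-C1 is 1.52 Å in the starting form, 1.51 Å at the top of the barrier and 1.52 Å in the final form.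

Nitrogen itself comes next. The total of the bond angles around N2 goes from 360° in the starting form to about 340° at the top of the barrier and to 355° in the final form.

The neighbours join in as well. A turn about C1-C4 comes with the motion. The group joined through N2-C3 turns as well.

On to the energies. Values are gas-phase electronic energy, measured from the starting minimum. The path passes through a saddle point 14.9 kcal/mol above the start. The path began from a single initial conformer. The second minimum sits 5.2 kcal/mol above the first. Only one of the two ways over the top was calculated. From that second minimum the molecule faces a return barrier of 9.7 kcal/mol. OrbMol v2 approximates ωB97M-V/def2-TZVPD.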